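Let us start with what is on the board: `COC(=O)C[N:8]=[N+:4]=[N-:6].S=[C:3]=[N:5]c1ccccc1>>COC(=O)C[n:8]1[n:4][n:6][n:5](-c2ccccc2)[c:3]1=S`. On the left, N8 carries a methylene group, and that methylene is joined to the ester group. N8 is bonded to N4, which bears the formal positive charge, and N4 is bonded to N6, the end nitrogen with the formal negative charge. In the partner, C3 bears the sulfur and is double-bonded to N5, and N5 carries the phenyl ring. Two bonds form, N8-C3 and N6-N5. C3-N5 drops to a single bond, and so does N8-N4. The product ring has five atoms: N8, N4, N6, N5 and C3.

The step drawn here, read from left to right, is a 1,3-dipolar cycloaddition of an organic azide to an isothiocyanate. This way round at the carbon-nitrogen double bond is one of several ways in which these two partners could add: at either double bond of the isothiocyanate group, and either way round at each; calculation alone does not settle which way such partners take in an experiment.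

So which number do we call the barrier of this step? Does it stay put when we change the kind of energy? And where do we begin the count?

Let us fix our convention: here the level is ωB97M-V/def2-TZVP//B3LYP-D3(BJ)/def2-SVP in the gas phase, energies are told in electronic energy and a barrier is measured from the separated molecules, save where something else is named. For the saddle point the calculation finds a barrier of 20.1 kcal/mol at ωB97M-V/def2-TZVP//B3LYP-D3(BJ)/def2-SVP in the gas phase, in electronic energy, above the separated molecules. We move up the ladder of energies one rung at a time. Next comes a barrier of 20.7 kcal/mol at ωB97M-V/def2-TZVP//B3LYP-D3(BJ)/def2-SVP in the gas phase, in electronic energy with zero-point energy, above the separated molecules. The following rung holds a barrier of 20.3 kcal/mol at ωB97M-V/def2-TZVP//B3LYP-D3(BJ)/def2-SVP in the gas phase, in enthalpy, above the separated molecules. Then we reach a barrier of 33.6 kcal/mol at ωB97M-V/def2-TZVP//B3LYP-D3(BJ)/def2-SVP in the gas phase, in free energy (harmonic, 1 atm), above the separated molecules. Giving the low modes their own treatment, we arrive at a barrier of 34.8 kcal/mol at ωB97M-V/def2-TZVP//B3LYP-D3(BJ)/def2-SVP in the gas phase, in free energy (low modes after Grimme, 1 atm), above the separated molecules.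

One more choice remains. The standard state of a free energy is the chosen pressure or concentration to which every species is referred, a convention of the count and no property of the molecules. Under the other standard state we write a barrier of 31.7 kcal/mol at ωB97M-V/def2-TZVP//B3LYP-D3(BJ)/def2-SVP in the gas phase, in free energy (harmonic, 1 M), above the separated molecules. The low-mode treatment in that state has a barrier of 32.9 kcal/mol at ωB97M-V/def2-TZVP//B3LYP-D3(BJ)/def2-SVP in the gas phase, in free energy (low modes after Grimme, 1 M), above the separated molecules.

Now the starting point. How far apart do our two possible zeros lie? Counted from the complex of the two partners the barrier in electronic energy at B3LYP-D3(BJ)/def2-SVP in the gas phase is 11.7 kcal/mol higher than counted from the separated molecules. Keep basis-set superposition in mind: with a double-zeta basis, partners that sit close use each other's basis functions, so the complex and the saddle point both come out a few kcal/mol too low relative to the separated molecules.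

We now move the zero to the complex of the two partners. There the calculation has a barrier of 28.4 kcal/mol at ωB97M-V/def2-TZVP//B3LYP-D3(BJ)/def2-SVP in the gas phase, in electronic energy, above the complex of the two partners. Beside it we place a barrier of 29.1 kcal/mol at ωB97M-V/def2-TZVP//B3LYP-D3(BJ)/def2-SVP in the gas phase, in free energy (low modes after Grimme, 1 atm), above the complex of the two partners.

Where does the step lead? The path ends with a -17.8 kcal/mol reaction energy at B3LYP-D3(BJ)/def2-SVP in the gas phase, in electronic energy, between the minima at the two ends of the path. We also have a -24.7 kcal/mol reaction energy at ωB97M-V/def2-TZVP//B3LYP-D3(BJ)/def2-SVP in the gas phase, in electronic energy, between the minima at the two ends of the path.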